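Two groups sit on the reacting atoms of `O=[CH:4]/[CH:2]=[CH:7]\[NH2:5]>>[CH:2]#[CH:7].O=[CH:4][NH2:5]`: an amino group, with its nitrogen N5, on C7, and a formyl group, with its carbon C4, on C2. The bonds that change in this step: a carbon-nitrogen bond forms, a carbon-carbon bond breaks, a carbon-nitrogen bond breaks and a carbon-carbon double bond becomes a triple bond; the members of its class, steps that start from one molecule, drawn from a public data set and recomputed here, share this pattern. The class takes in which changing bonds share an atom and leaves out all else in a structure; in size the members go up to 10 non-hydrogen atoms. The reactant is one open-chain molecule of five non-hydrogen atoms, aldehyde and enamine in one: C4 carries the carbonyl oxygen and a hydrogen, C2 and C7 share the drawn double bond with one hydrogen each, and N5 carries two hydrogens. As drawn, C4 and N5 stand on the same side of that double bond, three bonds apart along the chain through C2 and C7. The drawing has no ring and no formal charge. The amino group changes carbon: N5-C7 breaks and N5-C4 forms. C4-C2 breaks as well, and C7-C2 rises to a triple bond. Each of these four atoms stands in two of the changing bonds, and the oxygen on C4 lies outside them. At the saddle point the reacting atoms form a ring of four atoms. Two molecules leave the step: ethyne, each carbon bearing one hydrogen and the triple bond, and formamide, in which C4 now bears oxygen, hydrogen and the amino group. Both barriers are electronic energies in the gas phase, counted from the minimum at the reactant end of the path, on geometries from B3LYP-D3(BJ)/def2-SVP. From B3LYP/def2-SVP to B3LYP-D3(BJ)/def2-SVP this step's barrier goes from 94.0 kcal/mol to 93.9 kcal/mol: by -0.1 kcal/mol. For that change the class's median is -0.1 kcal/mol over 56 steps computed alike; eight of ten lie between -1.1 kcal/mol and +0.5 kcal/mol; this step lies inside that span. The class's median move is small, -0.1 kcal/mol, so it is the allowance that counts; for a next step of this class computed alike, add the class's median to its barrier at B3LYP/def2-SVP and allow 1.0 kcal/mol either way for the barrier at B3LYP-D3(BJ)/def2-SVP: it held in eight of ten or more of these steps. Taken as it is, this step's barrier at B3LYP/def2-SVP misses the one at B3LYP-D3(BJ)/def2-SVP by 0.1 kcal/mol; adding the median gives 93.9 kcal/mol and leaves 0.0 kcal/mol: within the allowance. This step belongs to the 56 steps counted.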